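The groups at the reacting atoms can be read straight off the drawing: `CC(C)(C)[C:6](/[CH:9]=[N:4]/C)=[CH:2]/[O:3][C:5](C)=O>>CC(C)(C)/[C:6](=[CH:9]/[N:4](C)[C:5](C)=O)[CH:2]=[O:3]`. As drawn, from left to right, this step is a 1,5-shift of an acyl group from oxygen to nitrogen.

The starting molecule is an enol acetate with an imine on the same alkene. C6 bears a tert-butyl group and is double-bonded to C2, which holds one hydrogen and O3. O3 carries the acetyl group through C5, and C5 bears a methyl group and a carbonyl oxygen. C6 is also joined to C9, which holds one hydrogen and is double-bonded to N4, and N4 bears a methyl group. O3 and N4 are the two ends of a five-atom chain: O3, C2, C6, C9, N4. In this step N4-C5 forms and O3-C5 breaks. C2-O3 rises to a double bond, and C2 becomes an aldehyde carbon. C6-C2 drops to a single bond. C9-C6 rises to a double bond, and N4-C9 drops to a single bond. The product is an aldehyde and an amide in one molecule: N4 now bears the methyl group, the acetyl group and C9.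

As its zero a barrier has the reactant at its lowest located minimum; every structure stays as optimised in the gas phase; a solvent model changes the energy alone; all barriers rest on electronic energies from B3LYP-D3(BJ)/def2-SVP. In the gas phase this step's barrier is 14.0 kcal/mol; in a conductor-like polarizable continuum model of acetonitrile it is 10.1 kcal/mol, and the shift is -3.9 kcal/mol. Across the 155 steps counted in this class, eight of ten shifts lie from -2.9 kcal/mol to -0.5 kcal/mol, around a median of -1.8 kcal/mol; this step is one of the counted; it lies below that span. If a further step of this class is in question, its barrier in the gas phase less 1.8 kcal/mol stands for the one in the conductor-like model of acetonitrile, plus or minus 1.3 kcal/mol, the farthest that the span runs from its median; the margin takes up the spread of the shift: how near a continuum model comes to a real solvent is another matter; at 1.3 kcal/mol the margin is over half of the median's 1.8 kcal/mol: the rule says which way the barrier shifts rather than how far. Worked through for this step, 14.0 kcal/mol less 1.8 kcal/mol equals 12.2 kcal/mol; in the conductor-like model of acetonitrile the calculation finds 10.1 kcal/mol, so that 2.1 kcal/mol lies between the two, outside the margin; the barrier in the gas phase, left as it is, lies 3.9 kcal/mol from the value computed in the conductor-like model of acetonitrile.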